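In `C[C:6](C#N)=[N+:7]=[N-:3].CCS(=O)(=O)[C:2]#[N:8]>>CCS(=O)(=O)[C:2]1=[N:8][N:3]=[N:7][C@@:6]1(C)C#N` two new bonds have to be made, C6-C2 and N3-N8, and no bond is drawn as breaking. C6 is the diazo carbon and bears a methyl group and a cyano group. C2 carries the ethylsulfonyl group and stands in a triple bond to N8. On the way to the product, C6-N7 drops to a single bond, and C2-N8 is drawn triple on the left and double on the right. The drawn product holds a ring of five atoms, C2, N8, N3, N7 and C6, and the formal charges on N7 and N3 are gone. The cyano group on C6 is drawn alike on both sides.

The step drawn here, read from left to right, is a 1,3-dipolar cycloaddition of a diazo compound to a cyano group.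

On which level does the geometry rest? The saddle point and the minima on both sides were optimised at B3LYP-D3(BJ)/def2-SVP, and every other level is a single point on those geometries. Three questions stay open. How high is the barrier at each level? How far apart do the two ends of the step lie at each level? And how large is the difference between each level's barrier and the barrier at the geometry's own level?

The barrier comes first. What follows is electronic energy at B3LYP-D3(BJ)/def2-SVP in the gas phase, with each barrier counted from the separated molecules, wherever nothing else is named. The calculation finds a 5.1 kcal/mol barrier in electronic energy above the separated molecules at B3LYP-D3(BJ)/def2-SVP in the gas phase. A change of basis set alone brings a 5.2 kcal/mol barrier in electronic energy above the separated molecules at B3LYP-D3(BJ)/6-31G(d)//B3LYP-D3(BJ)/def2-SVP in the gas phase. Another functional with another basis set leads to an 8.3 kcal/mol barrier in electronic energy above the separated molecules at M06-2X/6-311+G(d,p)//B3LYP-D3(BJ)/def2-SVP in the gas phase. The last single point, again with a functional and a basis set of its own, yields an 11.5 kcal/mol barrier in electronic energy above the separated molecules at ωB97M-V/def2-TZVP//B3LYP-D3(BJ)/def2-SVP in the gas phase.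

Now the two ends of the step, with the separate reactants on one side and the relaxed product on the other. Where does the product lie against them? The geometry's own level puts the step at a reaction energy of -13.8 kcal/mol in electronic energy between the separate, relaxed molecules of the two sides at B3LYP-D3(BJ)/def2-SVP in the gas phase. The change of basis set brings a reaction energy of -16.3 kcal/mol in electronic energy between the separate, relaxed molecules of the two sides at B3LYP-D3(BJ)/6-31G(d)//B3LYP-D3(BJ)/def2-SVP in the gas phase. The next single point leads to a reaction energy of -14.8 kcal/mol in electronic energy between the separate, relaxed molecules of the two sides at M06-2X/6-311+G(d,p)//B3LYP-D3(BJ)/def2-SVP in the gas phase. The last one yields a reaction energy of -15.9 kcal/mol in electronic energy between the separate, relaxed molecules of the two sides at ωB97M-V/def2-TZVP//B3LYP-D3(BJ)/def2-SVP in the gas phase.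

What remains is the difference in the barrier, level by level and in the same order. How large is it for the change of basis set? With B3LYP-D3(BJ)/def2-SVP as the reference, B3LYP-D3(BJ)/6-31G(d)//B3LYP-D3(BJ)/def2-SVP moves the barrier, counted from the separated molecules, by no more than 0.1 kcal/mol, in electronic energy in the gas phase: the two values count as about the same. And for the next single point? With B3LYP-D3(BJ)/def2-SVP as the reference, M06-2X/6-311+G(d,p)//B3LYP-D3(BJ)/def2-SVP gives a barrier, counted from the separated molecules, that is 3.2 kcal/mol higher, in electronic energy in the gas phase. And for the last one? With B3LYP-D3(BJ)/def2-SVP as the reference, ωB97M-V/def2-TZVP//B3LYP-D3(BJ)/def2-SVP gives a barrier, counted from the separated molecules, that is 6.4 kcal/mol higher, in electronic energy in the gas phase.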